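Exam question: for the step drawn below, how high is the barrier at each of five levels of theory, and how far does each number differ from that of the level that produced the geometries?

The step as drawn is `CC(C)(C)[c:6]1[n:2][n:9][cH:10][n:8][n:1]1.[CH:7]#[CH:5]>>CC(C)(C)[C@:6]12[N:2]=[N:9][C@H:10]([N:8]=[N:1]1)[CH:5]=[CH:7]2`. The left-hand molecule has a six-membered ring of two carbons and four nitrogens. C6 carries the tert-butyl group and is bonded to N1 and N2; C10 carries a hydrogen and is bonded to N8 and N9. The alkyne has one hydrogen on C5 and one on C7, and no other group. Two bonds must form: C6-C7, at the ring carbon with the tert-butyl group, and C10-C5, at the ring carbon with the hydrogen. Each of C6-N1, C6-N2, N8-C10 and N9-C10 drops to a single bond, while N1-N8 and N2-N9 each rise to a double bond. In the product, C7-C5 is drawn as a double bond.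

As drawn, from left to right, this step is a Diels-Alder reaction of an azine with an alkyne.

The saddle point and the minima on both sides were optimised at B3LYP-D3(BJ)/def2-SVP, and every other level is a single point on those geometries. How high is the saddle point at each level? How far apart do the two sides of the step lie? Energies are given in electronic energy at B3LYP-D3(BJ)/def2-SVP in the gas phase and a barrier is counted from the separated molecules, unless something else is named.

The optimisation level itself yields a barrier that comes to 13.9 kcal/mol in electronic energy above the separated molecules at B3LYP-D3(BJ)/def2-SVP in the gas phase. A single point with a second basis set gives a barrier that comes to 12.1 kcal/mol in electronic energy above the separated molecules at B3LYP-D3(BJ)/6-31G(d)//B3LYP-D3(BJ)/def2-SVP in the gas phase. The next single point gives a barrier that comes to 16.1 kcal/mol in electronic energy above the separated molecules at M06-2X/6-311+G(d,p)//B3LYP-D3(BJ)/def2-SVP in the gas phase. Of the two levels whose names begin with omega, the first gives a barrier that comes to 17.7 kcal/mol in electronic energy above the separated molecules at ωB97M-V/def2-TZVP//B3LYP-D3(BJ)/def2-SVP in the gas phase. The second gives a barrier that comes to 19.8 kcal/mol in electronic energy above the separated molecules at ωB97X-D/def2-TZVP//B3LYP-D3(BJ)/def2-SVP in the gas phase.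

Now the two sides of the step. Between reactants and product, the optimisation level yields a reaction energy that comes to -42.5 kcal/mol in electronic energy between the separate, relaxed molecules of the two sides at B3LYP-D3(BJ)/def2-SVP in the gas phase. The single point with the second basis set gives a reaction energy that comes to -45.5 kcal/mol in electronic energy between the separate, relaxed molecules of the two sides at B3LYP-D3(BJ)/6-31G(d)//B3LYP-D3(BJ)/def2-SVP in the gas phase. The next single point gives a reaction energy that comes to -41.0 kcal/mol in electronic energy between the separate, relaxed molecules of the two sides at M06-2X/6-311+G(d,p)//B3LYP-D3(BJ)/def2-SVP in the gas phase. The first of the omega levels gives a reaction energy that comes to -41.5 kcal/mol in electronic energy between the separate, relaxed molecules of the two sides at ωB97M-V/def2-TZVP//B3LYP-D3(BJ)/def2-SVP in the gas phase. The second gives a reaction energy that comes to -40.2 kcal/mol in electronic energy between the separate, relaxed molecules of the two sides at ωB97X-D/def2-TZVP//B3LYP-D3(BJ)/def2-SVP in the gas phase.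

What remains is the distance of each barrier from that of the optimisation level, taken in the same order. With the second basis set, from B3LYP-D3(BJ)/def2-SVP to B3LYP-D3(BJ)/6-31G(d)//B3LYP-D3(BJ)/def2-SVP the barrier, counted from the separated molecules, falls by 1.8 kcal/mol; both barriers are in electronic energy in the gas phase. For the next single point, from B3LYP-D3(BJ)/def2-SVP to M06-2X/6-311+G(d,p)//B3LYP-D3(BJ)/def2-SVP the barrier, counted from the separated molecules, rises by 2.2 kcal/mol; both barriers are in electronic energy in the gas phase. Among the omega levels, from B3LYP-D3(BJ)/def2-SVP to ωB97M-V/def2-TZVP//B3LYP-D3(BJ)/def2-SVP the barrier, counted from the separated molecules, rises by 3.8 kcal/mol; both barriers are in electronic energy in the gas phase. For the second of them, from B3LYP-D3(BJ)/def2-SVP to ωB97X-D/def2-TZVP//B3LYP-D3(BJ)/def2-SVP the barrier, counted from the separated molecules, rises by 5.9 kcal/mol; both barriers are in electronic energy in the gas phase.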